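Start with what sits at the reacting atoms, as drawn in `O=C(C(F)(F)F)[C@@H:1]([CH:9]=[CH2:3])[O:2][C:5]#[N:8]>>O=C(C(F)(F)F)/[CH:1]=[CH:9]\[CH2:3][N:8]=[C:5]=[O:2]`. The step drawn here, read from left to right, is a [3,3]-sigmatropic rearrangement of an allylic cyanate or thiocyanate to an isocyanate or isothiocyanate. Note to self, read the reactant from C1 outward. C1 is a stereocentre and carries four things: one hydrogen, the oxygen O2, a vinyl group made of C9 and C3, and a trifluoroacetyl group. That last group is a ketone whose unlabelled carbonyl carbon is bonded straight to C1 and also holds the trifluoromethyl group. C9 bears one hydrogen, and C3 is the methylene end of the vinyl group. O2 is bonded to C5, and C5 is triple-bonded to N8, so the cyanate chain reads O2, C5, N8, with N8 as its free end. The allyl part is C1, C9, C3 and the cyanate part is O2, C5, N8, and O2-C1 is the one bond joining them.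

One bond forms: N8-C3, from the nitrogen end of the cyanate to the methylene end of the vinyl group. One bond breaks: O2-C1, which takes the oxygen off the carbon next to the ketone. Four further bonds change order in the same step. C5-O2 rises to a double bond, N8-C5 drops from a triple to a double bond, C1-C9 rises to a double bond, and C9-C3 drops to a single bond. At the saddle point, C1, O2, C5, N8, C3 and C9 form a ring of six atoms, and the ketone's carbonyl group there is s-cis to the forming C1-C9 double bond. In the product `[O:2]=[C:5]=[N:8][CH2:3]/[CH:9]=[CH:1]\C(=O)C(F)(F)F`, the isocyanate stands on C3, now a methylene group between N8 and C9, and the new C1-C9 double bond, drawn cis, carries the ketone on C1, which is no longer a stereocentre.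

Gas phase, electronic energies, barriers from the reactant at its lowest located minimum; the geometries come from B3LYP-D3(BJ)/def2-SVP. -1.5 kcal/mol: by so much this step's barrier moves from B3LYP-D3(BJ)/def2-SVP, 11.8 kcal/mol, to B3LYP-D3(BJ)/def2-TZVP, 10.3 kcal/mol. The class's own record, 165 steps computed alike: a median move of -2.1 kcal/mol, eight of ten from -2.6 kcal/mol to -0.8 kcal/mol: this step lies inside that span. The barrier at B3LYP-D3(BJ)/def2-SVP with the class's median added came within 1.3 kcal/mol of the barrier at B3LYP-D3(BJ)/def2-TZVP in eight of ten or more of these steps: allow for as much on a next step of the class. For this step too the sum came within the allowance: 9.7 kcal/mol, 0.6 kcal/mol from its barrier at B3LYP-D3(BJ)/def2-TZVP.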